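What sits on the reacting atoms in `NC(=O)[CH:9]=[CH2:7].FC(F)(F)[C:4](=[O:8])[O:6][OH:10]>>NC(=O)[C@H:9]1[CH2:7][O:10]1.FC(F)(F)[C:4]([OH:8])=[O:6]`?

The step drawn here, read from left to right, is an epoxidation of an alkene by a peracid (the Prilezhaev reaction).

In the alkene, acrylamide, C9 carries one hydrogen and the amide group, and C7 is a methylene end with two hydrogens. In the peracid, trifluoroperacetic acid, O10 carries H10 and is joined to O6. O6 is joined to C4, and C4 carries the carbonyl oxygen O8 and the trifluoromethyl group.

What stands on the product side? One molecule is an epoxide, with a ring of three atoms: two carbons and one oxygen. C9 is a stereocentre as drawn, with the amide group and one hydrogen on it. The other molecule is trifluoroacetic acid.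

Which bonds are new, and which are gone? O10-O6 breaks, and the new bonds C7-O10 and C9-O10 close the ring. O10-H10 breaks, and H10 passes to O8 in the new bond H10-O8.

Which bonds change their drawn order? C7-C9 drops to a single bond, C4-O8 drops to a single bond, and O6-C4 rises to a double bond.

Only the level of the energy changes: the geometries are those of B3LYP-D3(BJ)/def2-SVP; each reaction energy is taken between the separate, relaxed molecules of the two sides; all energies are electronic energies in the gas phase. At B3LYP-D3(BJ)/def2-SVP this step's reaction energy is -51.6 kcal/mol; at B3LYP-D3(BJ)/def2-TZVP it is -49.0 kcal/mol; that is a shift of +2.6 kcal/mol. Within the class, over 503 counted steps, the shift has its median at +2.8 kcal/mol; +2.3 kcal/mol to +3.4 kcal/mol holds eight of ten; among those counted, this step lies inside that span. For a further step of this class, add 2.8 kcal/mol to the value at B3LYP-D3(BJ)/def2-SVP, and the result estimates its reaction energy at B3LYP-D3(BJ)/def2-TZVP, allowing 0.6 kcal/mol, that span's farthest reach from its median; such a margin covers the move from one level to the other and says nothing of the error left at the second. Applied to this step, the rule turns -51.6 kcal/mol into -48.8 kcal/mol (plus 2.8 kcal/mol), against -49.0 kcal/mol at B3LYP-D3(BJ)/def2-TZVP; the difference, 0.2 kcal/mol, is inside the margin.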